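Two bonds have to break in `C[C:2]1=[CH:6][C@H:3]2[C:11](=O)[O:8][C@@H:5]1[CH:4]=[C:10]2c1ccccn1>>C[c:2]1[cH:6][cH:3][c:10](-c2ccccn2)[cH:4][cH:5]1.O=[C:11]=[O:8]`: C3-C11 and C5-O8. C11 carries the carbonyl oxygen and is joined to O8, and these atoms form the bridge between C3 and C5. Once both bonds are gone, that bridge leaves as `O=C=O`. The step drawn here, read from left to right, is a retro-Diels-Alder loss of carbon dioxide from the bicyclic adduct of a 2-pyrone and an alkyne.

The six-membered carbon ring of C2, C6, C3, C10, C4 and C5 remains, with the methyl group on C2 and the pyridine ring on C10. C6-C2 and C10-C4 are drawn double in the reactant, and the same six atoms are a benzene ring in `Cc1ccc(-c2ccccn2)cc1`.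

The saddle point and the minima on both sides were optimised at B3LYP-D3(BJ)/def2-SVP, and every other level in this discussion is a single point on those structures. The discussion concerns this one saddle point and leaves open which level is right. How high is the barrier? And how far does its number differ from level to level? What follows is electronic energy at B3LYP-D3(BJ)/def2-SVP in the gas phase wherever nothing else is named, with each barrier counted from the reactant at its lowest located minimum.

Two of the other levels share one basis set, and they are taken first. For the first of these, going from B3LYP-D3(BJ)/def2-SVP to B3LYP/6-31G(d)//B3LYP-D3(BJ)/def2-SVP, in electronic energy in the gas phase, moves the barrier, counted from the reactant at its lowest located minimum, by 0.4 kcal/mol, which counts as about the same. For the second, going from B3LYP-D3(BJ)/def2-SVP to M06-2X/6-31G(d)//B3LYP-D3(BJ)/def2-SVP, in electronic energy in the gas phase, raises the barrier, counted from the reactant at its lowest located minimum, by 6.0 kcal/mol. The remaining two levels share a different basis set. In the first case, going from B3LYP-D3(BJ)/def2-SVP to PBE0-D3(BJ)/def2-TZVP//B3LYP-D3(BJ)/def2-SVP, in electronic energy in the gas phase, raises the barrier, counted from the reactant at its lowest located minimum, by 2.1 kcal/mol. In the last, going from B3LYP-D3(BJ)/def2-SVP to ωB97X-D/def2-TZVP//B3LYP-D3(BJ)/def2-SVP, in electronic energy in the gas phase, raises the barrier, counted from the reactant at its lowest located minimum, by 3.2 kcal/mol.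

With the shifts in hand, the barriers themselves can be stated, beginning with the level of the optimisation and keeping the same order. Reaching the saddle point from `CC1=C[C@H]2C(=O)O[C@@H]1C=C2c1ccccn1` takes a barrier in electronic energy above the reactant at its lowest located minimum at B3LYP-D3(BJ)/def2-SVP in the gas phase that comes to 14.9 kcal/mol. The first single point assigns it a barrier in electronic energy above the reactant at its lowest located minimum at B3LYP/6-31G(d)//B3LYP-D3(BJ)/def2-SVP in the gas phase that comes to 14.5 kcal/mol. The second assigns it a barrier in electronic energy above the reactant at its lowest located minimum at M06-2X/6-31G(d)//B3LYP-D3(BJ)/def2-SVP in the gas phase that comes to 20.9 kcal/mol. The third yields a barrier in electronic energy above the reactant at its lowest located minimum at PBE0-D3(BJ)/def2-TZVP//B3LYP-D3(BJ)/def2-SVP in the gas phase that comes to 17.0 kcal/mol. The fourth yields a barrier in electronic energy above the reactant at its lowest located minimum at ωB97X-D/def2-TZVP//B3LYP-D3(BJ)/def2-SVP in the gas phase that comes to 18.1 kcal/mol.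

What separates the two ends of the step in energy? The series, in the same order, opens with a reaction energy of -44.7 kcal/mol in electronic energy between the separate, relaxed molecules of the two sides at B3LYP-D3(BJ)/def2-SVP in the gas phase. Next comes a reaction energy of -48.9 kcal/mol in electronic energy between the separate, relaxed molecules of the two sides at B3LYP/6-31G(d)//B3LYP-D3(BJ)/def2-SVP in the gas phase. Then comes a reaction energy of -38.6 kcal/mol in electronic energy between the separate, relaxed molecules of the two sides at M06-2X/6-31G(d)//B3LYP-D3(BJ)/def2-SVP in the gas phase. The fourth entry is a reaction energy of -41.0 kcal/mol in electronic energy between the separate, relaxed molecules of the two sides at PBE0-D3(BJ)/def2-TZVP//B3LYP-D3(BJ)/def2-SVP in the gas phase. The series closes with a reaction energy of -45.8 kcal/mol in electronic energy between the separate, relaxed molecules of the two sides at ωB97X-D/def2-TZVP//B3LYP-D3(BJ)/def2-SVP in the gas phase.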